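`C[C:7]([O:1][C@H:4](C1CCC1)[CH:5]=[CH2:6])=[CH2:8]`

A methyl group sits on C7 and a cyclobutyl ring sits on C4: these are the two carbon groups on the reacting atoms of the reactant, `C[C:7]([O:1][C@H:4](C1CCC1)[CH:5]=[CH2:6])=[CH2:8]`. The ring has four carbons and is joined to C4 through one of them. C7 is also bonded to O1 and carries a double bond to C8, a methylene end with nothing on it but hydrogens. O1 links C7 to C4. C4 holds one hydrogen, and the stereo mark in the drawing belongs to this carbon. Its last neighbour is C5, a carbon with one hydrogen, double-bonded to C6, the second methylene end. The molecule is therefore an ether with a carbon-carbon double bond on each side of the oxygen.

The six atoms C8, C7, O1, C4, C5 and C6 make up a ring of six atoms at the saddle point, and that ring is a boat. The new bond C8-C6 forms between the two methylene ends, and O1-C4 breaks in the same step. The oxygen thus leaves C4 and stays on C7. C7-O1 rises to a double bond and C8-C7 drops to a single bond. On the other side, C4-C5 rises to a double bond and C5-C6 drops to a single bond.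

The product is the ketone `C[C:7](=[O:1])[CH2:8][CH2:6]/[CH:5]=[CH:4]/C1CCC1`. The methyl group is still on C7, which is now the carbonyl carbon. C8 and C6 are now two neighbouring methylene groups in the chain between C7 and C5. The cyclobutyl ring is still on C4, which now has a double bond to C5, drawn trans, and is no longer a stereocentre.

31 reactions that we have computed ourselves make up a card of this reaction's class: each, as drawn, a Claisen-type [3,3]-sigmatropic rearrangement of an allyl vinyl or allyl aryl ether, sulfide or amine, each with a path that joins its two ends; all of them are computed here along the path that passes through a boat-shaped saddle point and forms the new stereogenic double bond in the (E) form, start from a 2,4-disubstituted allyl vinyl ether, and vary in the group on the oxygen-bearing allyl carbon, with a methyl group on the oxygen-bearing vinyl carbon. A barrier counts from the minimum at the reactant end of the path; all energies are electronic, at ωB97M-V/def2-TZVP//B3LYP-D3(BJ)/def2-SVP in the gas phase. On the card the middle eight tenths of the barriers run from 27.0 kcal/mol to 34.2 kcal/mol, around a median of 30.1 kcal/mol. How far such an estimate carries, the members show: left out in turn and given the median of the others, they are missed by 3.1 kcal/mol on the mean; for 13% of them the estimate lies within two kcal/mol. For this reaction the estimate, the median of the other members, is 29.8 kcal/mol. The barrier from the calculation itself is 34.2 kcal/mol. This barrier lies at the upper edge of the span in which eight of ten of the card's barriers lie. The estimate missed by 4.4 kcal/mol, too low; that is larger than the card's mean error of 3.1 kcal/mol. At the saddle point, for C8-C6 the card's middle eight tenths run from 2.44 Å to 2.60 Å, the card's estimate is 2.52 Å, the calculated length 2.46 Å; for O1-C4 the card's middle eight tenths run from 1.95 Å to 2.00 Å, the card's estimate is 1.98 Å, the calculated length 1.98 Å. The saddle point is central, judged by how far the bond changes have come.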